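The chain in `C=[C:4]=[CH:5]/[CH:9]=[N:8]\N>>C=[C:4]1[N:8](N)[CH:9]=[CH:5]1` has four reacting atoms in a row: C4, C5, C9 and N8. N8 carries an amino group, and that group stays on N8 from one side of the arrow to the other. C4 is the central carbon of a pair of cumulated double bonds and carries a methylene end, which remains on the right of the arrow as an exocyclic double bond. C5 and C9 each carry one hydrogen.

What has to change between the two ends? N8-C4 forms and closes a four-membered ring in the drawn product. C5-C4 drops to a single bond, C9-C5 rises to a double bond, and C9-N8 drops to a single bond.

The saddle point of this step and the minima on both sides were optimised at B3LYP-D3(BJ)/def2-SVP. At the saddle point the reacting atoms form a ring of four atoms. Every other level below is a single point on those same structures.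

How high is the saddle point, and how far apart do the two ends lie? Barriers are counted from the minimum at the reactant end of the path; unless something else is named they are given in electronic energy, in the gas phase, at B3LYP-D3(BJ)/def2-SVP. The ring closure from `C=C=C/C=N\N` meets a 65.2 kcal/mol barrier in electronic energy above the minimum at the reactant end of the path at B3LYP-D3(BJ)/def2-SVP in the gas phase. Between that minimum and `C=C1C=CN1N` the calculation finds a reaction energy in electronic energy between the minima at the two ends of the path at B3LYP-D3(BJ)/def2-SVP in the gas phase that comes to 16.2 kcal/mol.

The first single point keeps the basis set of the optimisation. What do these structures give there? The ring closure now meets a 65.6 kcal/mol barrier in electronic energy above the minimum at the reactant end of the path at B3LYP/def2-SVP//B3LYP-D3(BJ)/def2-SVP in the gas phase. The step as a whole carries a reaction energy in electronic energy between the minima at the two ends of the path at B3LYP/def2-SVP//B3LYP-D3(BJ)/def2-SVP in the gas phase that comes to 15.9 kcal/mol. Set against B3LYP-D3(BJ)/def2-SVP, B3LYP/def2-SVP//B3LYP-D3(BJ)/def2-SVP moves the barrier, counted from the minimum at the reactant end of the path, by 0.5 kcal/mol, which counts as about the same, both in electronic energy in the gas phase.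

The next single point brings both a new functional and a new basis set. What barrier and what reaction energy belong to it? Here the climb to the saddle point comes out as a 65.4 kcal/mol barrier in electronic energy above the minimum at the reactant end of the path at M06-2X/def2-TZVP//B3LYP-D3(BJ)/def2-SVP in the gas phase. For the two ends of the step there is a reaction energy in electronic energy between the minima at the two ends of the path at M06-2X/def2-TZVP//B3LYP-D3(BJ)/def2-SVP in the gas phase that comes to 13.2 kcal/mol. Set against B3LYP-D3(BJ)/def2-SVP, M06-2X/def2-TZVP//B3LYP-D3(BJ)/def2-SVP moves the barrier, counted from the minimum at the reactant end of the path, by 0.2 kcal/mol, which counts as about the same, both in electronic energy in the gas phase.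

One more single point remains, with another functional on the basis set of the one before it. What does it give for the same saddle point and the same two minima? The ring closure from `C=C=C/C=N\N` here meets a 63.9 kcal/mol barrier in electronic energy above the minimum at the reactant end of the path at ωB97M-V/def2-TZVP//B3LYP-D3(BJ)/def2-SVP in the gas phase. The step to `C=C1C=CN1N` carries a reaction energy in electronic energy between the minima at the two ends of the path at ωB97M-V/def2-TZVP//B3LYP-D3(BJ)/def2-SVP in the gas phase that comes to 11.8 kcal/mol. Set against B3LYP-D3(BJ)/def2-SVP, ωB97M-V/def2-TZVP//B3LYP-D3(BJ)/def2-SVP lowers the barrier, counted from the minimum at the reactant end of the path, by 1.3 kcal/mol, both in electronic energy in the gas phase.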